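Five atoms make up the ring in which the bonds of this step change at the saddle point, three from one partner and two from the other: `FC(F)(F)[C:3]#[N+:6][O-:4].O=C1C=CC(=O)[CH:7]=[C:8]1Cl>>O=C1C=CC(=O)[C@H:7]2[C:3](C(F)(F)F)=[N:6][O:4][C@@:8]12Cl`. The three-atom part comes from `[O-:4][N+:6]#[C:3]C(F)(F)F`, a nitrile oxide. Its chain runs from C3 through N6 to O4: C3 carries the trifluoromethyl group and is tied to N6 by a triple bond, N6 bears the formal positive charge, and O4, joined to N6 by a single bond, bears the formal negative charge. The two-atom part comes from `O=C1C=CC(=O)[C:8](Cl)=[CH:7]1`, a benzoquinone with one chlorine. Its six-membered carbon ring holds two carbonyl groups opposite each other and two carbon-carbon double bonds. One of these has a hydrogen on each carbon and takes no part in the step as drawn. The other is C7-C8: C7 carries a hydrogen, C8 carries the chlorine, and each is joined to one of the carbonyl carbons.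

Now read the two ends of the chain against the two ends of that double bond. C3 and O4 are the ends, with N6 between them, and C7 and C8 are the atoms they reach. Two pairings are open on this double bond, and the reaction as drawn takes one of them: C3 joins C7, the carbon with the hydrogen, and O4 joins C8, the carbon with the chlorine. In the product as drawn, C3-N6 is a double bond, C7-C8 is a single bond, and the formal charges on N6 and O4 are gone. O4-N6 is drawn as a single bond on both sides. C8 is bonded to O4, the chlorine, C7 and a carbonyl carbon; C7 is bonded to C3, C8, a carbonyl carbon and its hydrogen. The new ring shares C7-C8 with the six-membered ring, and the two carbonyl groups remain as drawn.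

No structure was relaxed in a solvent: each number there rests on single points at the gas-phase geometries and is set against the gas phase; energies are electronic, at B3LYP-D3(BJ)/def2-SVP, the barrier counted from the complex of the two partners; 0.5 kcal/mol or less counts as about the same. The calculation finds a barrier of 12.5 kcal/mol in the gas phase for this step. With the conductor-like model, acetonitrile lowers the barrier by 0.1 kcal/mol; toluene leaves it unchanged to the tenth of a kcal/mol: both count as about the same as in the gas phase. With SMD, acetonitrile raises the barrier by 0.3 kcal/mol; toluene raises it by 0.6 kcal/mol: the first counts as about the same as in the gas phase. Between the conductor-like model and SMD the barrier differs most for toluene: by 0.6 kcal/mol, SMD's being the higher. By charge is meant the IAO charge. The labelled atoms are C3, the carbon bearing the trifluoromethyl group, N6 and O4 of the nitrile oxide, and the ring carbons C7 and C8 of the quinone; at them C3-C7 and O4-C8 form, C3-N6 drops to a double bond and C7-C8 drops to a single bond. At the transition state the labelled atoms bear 0.19 e less charge, signs aside, than at the reactant end of the path. Of every 100 steps computed alike whose labelled atoms bear over 0.10 e less charge, signs aside, at the transition state, acetonitrile in the conductor-like model lowers the barrier in 30, leaves it about the same in 35 and raises it in 35: this step is one of the 35 with about the same barrier; in SMD acetonitrile leaves this step's barrier about the same.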